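`O=[C:4]1[CH:3]=[C:1](c2ccccc2)[C@@H:8]1Br`

What happens to the ring opening of a four-membered ring ketone when the 1,3-dioxolan-2-yl group on C8 is replaced by a bromo group?

Both reactions share the same frame: a four-membered ring of C4, C3, C1 and C8, with the carbonyl oxygen on C4, a phenyl group on C1 and a double bond between C3 and C1. Both also make the same bond changes in the same step. C4-C8 breaks, C4-C3 rises to a double bond, C1-C8 rises to a double bond and C3-C1 drops to a single bond. The open chain that results has C4 doubly bonded to both oxygen and C3. The bromo member starts from `O=[C:4]1[CH:3]=[C:1](c2ccccc2)[C@@H:8]1Br`, the 1,3-dioxolan-2-yl member from `O=C1C=C(c2ccccc2)[C@H]1C1OCCO1`.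

The one difference sits on C8, an atom of the reacting set itself: it is one end of the bond that breaks. Three questions are open. How high is each barrier? How far has C4-C8 come at each transition state, and what charge sits on C8 there? Where does each reaction end?

The barriers come first. Barriers are counted from the reactant at its lowest located minimum; unless something else is named they are given in electronic energy, in the gas phase, at ωB97M-V/def2-TZVP//B3LYP-D3(BJ)/def2-SVP. Going from the 1,3-dioxolan-2-yl member to the bromo member lowers the barrier in electronic energy above the reactant at its lowest located minimum at ωB97M-V/def2-TZVP//B3LYP-D3(BJ)/def2-SVP in the gas phase by 1.7 kcal/mol, from 28.6 kcal/mol to 26.9 kcal/mol.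

Now the transition states. The group stands on C8. The bond to ask about is C4-C8, the one that C8 gives up. The charges are IAO charges and the bond orders are of Wiberg's kind, in the IAO basis, at B3LYP-D3(BJ)/def2-SVP. For this bond and for the carbon at its other end, the two members are about the same in the share of its change in bond order that C4-C8 has made and the charge on C4, all at the transition state. Turning to the atom that carries the group, the charge on C8 at the transition state of the 1,3-dioxolan-2-yl member, -0.27 e, is more positive than that at the transition state of the bromo member, -0.30 e.

At the end of the step, with the open chain formed, the reaction energy in electronic energy between the separate, relaxed molecules of the two sides at ωB97M-V/def2-TZVP//B3LYP-D3(BJ)/def2-SVP in the gas phase for the 1,3-dioxolan-2-yl member, 2.4 kcal/mol, and that for the bromo member, 3.4 kcal/mol, are about the same.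

Back to the barriers, the barrier in electronic energy above the reactant at its lowest located minimum at B3LYP-D3(BJ)/def2-SVP in the gas phase for the bromo member, 24.3 kcal/mol, is lower than that for the 1,3-dioxolan-2-yl member, 26.6 kcal/mol.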